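Here is `c1[c:2](-[c:5]2c(-c3ccc(F)cc3)n[cH:4][n:6]2-[c:7]2[c:9](ccc[cH:8]2)[S:10]C)ccnc1`, compound P. Begin at its methyl group and walk inward: the methyl carbon is bonded to the sulfur S10, S10 to C9 of a benzene ring, and C9 to C7 in that same ring. C7 carries the bond you care about, N6-C7, and N6 belongs to an imidazole ring that also holds a fluorophenyl ring and, on C5, a pyridine ring.

Now take `[c:15]1([c:22](-[c:19]2[cH:18]ccc[c:20]2[Cl:13])[nH:11]c(S)[n:14]1)-[c:12]1[cH:21]cccc1Cl`, compound Q. Begin at the sulfur on the imidazole ring; the carbon holding it is bonded to N11 and N14. Step from that carbon to N11, then on to C22, and C22 carries the moving bond, C22-C19, out to a chlorobenzene ring. C15, the ring neighbour of C22, holds a second chlorobenzene ring through C12.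

The energies and structures come from a neural network potential, OrbMol v2. Compare the moving bonds: at each of them a benzene ring meets an imidazole ring. The imidazole end is the nitrogen N6 in compound P and the carbon C22 in compound Q, while the benzene end is a carbon in each, C7 and C19. In each the step is the passage of two joined aromatic rings through one plane. Hold on to that common picture as you read the labels. These molecules differ in more than the groups next to the axis. Away from the moving bonds, compound P keeps its methyl group and its pyridine and fluorophenyl rings, and compound Q its sulfur and its second chlorobenzene ring.

Stand on N6 and look along the bond toward C7. C4 and C5 flank N6 in the imidazole ring; C8 and C9 flank C7 in the benzene ring. What stands on those atoms? Next to the axis of compound P, C9 bears a sulfur substituent, C8 bears a hydrogen, C5 bears an aryl ring and C4 bears a hydrogen. Going through the plane brings C5 of compound P past C8 and C4 past C9. How far do the rings turn? The twist of one ring against the other of compound P is about 75° in the form it leaves, 2° in the transition state and about 75° in the form it reaches. At the transition state the dihedral angle C5-N6-C7-C9 of compound P comes to 175°. Which atoms meet on the way past? Where C5 of compound P passes C8, the nearest approach is C2···H8 at 2.15 Å. Where C4 of compound P passes C9, H4···S10 closes to 2.21 Å at the saddle. N6-C7 of compound P goes from 1.43 Å in the form it leaves to 1.44 Å at the transition state and to 1.43 Å in the form it reaches. The angle C5-N6-C7 of compound P is 127° in the form it leaves, 129° at the saddle and 127° in the form it reaches. What does the passage cost? Barriers start from the starting form, as gas-phase electronic energy. The passage costs a barrier of 16.7 kcal/mol for compound P. One starting conformer of each molecule was followed. End minus start of compound P comes to 0.1 kcal/mol, and the two count as level. Each molecule has one located saddle point here, and others may exist.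

Now stand on C22 and look along the bond toward C19. C15 and N11 flank C22 in the imidazole ring; C18 and C20 flank C19 in the benzene ring. What do you find there? Around C22-C19 of compound Q, C20 bears a chlorine, C18 bears a hydrogen, C15 bears an aryl ring and N11 bears a hydrogen. At the saddle point C15 of compound Q faces C18 and N11 faces C20. And the turn of the rings? The angle between the two ring planes of compound Q reads 3° in the transition state, against about 45° in the form it leaves and about 45° in the form it reaches. The torsion C15-C22-C19-C20 of compound Q measures 177° at the saddle point. On the edge where C15 of compound Q faces C18, the closest contact at the transition state is C12···H18 at 2.33 Å. Where N11 of compound Q passes C20, the nearest approach is H11···Cl13 at 2.25 Å. The angle C22-C19-C20 of compound Q goes from 124° in the form it leaves to 126° at the saddle and to 124° in the form it reaches. C15-C12 of compound Q turns as well on the way. Here the climb takes a 3.8 kcal/mol barrier for compound Q, and the form it reaches faces a return barrier of compound Q of 2.6 kcal/mol. Counted from the start, the final form of compound Q is 1.2 kcal/mol higher. The potential imitates ωB97M-V in def2-TZVPD. Now set the two climbs side by side. The barrier of compound P is 12.9 kcal/mol higher than that of compound Q.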